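`CC[C:7]1=[C:6](OC)[CH2:2][S:1](=O)(=O)[CH2:3]1>>CC[C:7]([C:6](OC)=[CH2:2])=[CH2:3].O=[S:1]=O`

`COC(=O)[C:7]1=[C:6](OC)[CH2:2][S:1](=O)(=O)[CH2:3]1>>COC(=O)[C:7]([C:6](OC)=[CH2:2])=[CH2:3].O=[S:1]=O`

As drawn, from left to right, either reaction is a cheletropic loss of sulfur dioxide from a 3-sulfolene to a diene.

What stays the same in both reactions is the skeleton. The ethyl member and the methoxycarbonyl member each start from a five-membered ring of one sulfur atom and four carbon atoms. Going round it, S1 is bonded to the methylene carbon C2, C2 to C6, C6 by a double bond to C7, C7 to the methylene carbon C3, and C3 to S1. S1 carries two doubly bonded oxygen atoms, and C6 carries a methoxy group. Two bonds break, C2-S1 and C3-S1, and none forms. Within the carbon chain, C2-C6 rises to a double bond, C7-C3 rises to a double bond, and C6-C7 drops to a single bond. The products are sulfur dioxide, made of S1 and its two oxygen atoms, and an open-chain diene in which C2 and C3 are terminal methylene carbons. The one group that is changed stands on C7: an ethyl group in the ethyl member, a methoxycarbonyl group in the methoxycarbonyl member. It sits directly on an atom of the reacting chain. C7 makes and breaks no bond as drawn, has no bond to S1, and is bonded to C3, one of the two carbons that part from S1.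

No structure is optimised anew in the solvent model: the geometries are the gas-phase ones; all barriers here are electronic energies from one level, B3LYP-D3(BJ)/def2-SVP; the two barriers have one kind of zero: the reactant at its lowest located minimum; two barriers that lie 1.0 kcal/mol or less apart count as too close to call.

In the gas phase, the ethyl member has a barrier of 16.7 kcal/mol and the methoxycarbonyl member one of 20.0 kcal/mol; between the two lies a gap of 3.3 kcal/mol, the ethyl member being the lower.

The ethyl member's barrier stands at 17.1 kcal/mol and the methoxycarbonyl member's at 21.4 kcal/mol in a conductor-like polarizable continuum model of acetonitrile: the ethyl member has the lower one, by 4.3 kcal/mol.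

Set against the gas phase, the conductor-like model of acetonitrile moves the ethyl member's barrier by +0.4 kcal/mol and the methoxycarbonyl member's by +1.4 kcal/mol: the gap (the methoxycarbonyl member's barrier less the ethyl member's) goes from +3.3 kcal/mol to +4.3 kcal/mol and so moves by 1.0 kcal/mol.

Among 397 counted pairs that 293 reactions of the class form, by size, the median move is 0.9 kcal/mol for a barrier and 0.7 kcal/mol for a gap, and eight gaps of ten move by 1.5 kcal/mol or less; where the gap is called in the gas phase, in 225 pairs, the order holds in the conductor-like model of acetonitrile in 173, turns in 1 and is too close to call in 51; the count holds this pair too.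

Turning to a further pair of the class, the estimate of the gap in the conductor-like model of acetonitrile is the gap in the gas phase, to within 1.5 kcal/mol in eight cases of ten; the barriers themselves move somewhat further: 0.9 kcal/mol in the median against 0.7 kcal/mol, less than twice as far; these numbers are on the change of medium alone, not on how true the continuum model is.

This pair's own move of the gap, 1.0 kcal/mol, lies within the 1.5 kcal/mol of eight in ten; and the order stands: the lower barrier is the ethyl member's in the gas phase and in the conductor-like model of acetonitrile.

How often such an estimate holds was counted on some computed cases of the class; for further cases it may hold less often.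

With the geometries unchanged, a better level, ωB97M-V/def2-TZVP, gives gas-phase barriers of 31.0 kcal/mol for the ethyl member and 33.6 kcal/mol for the methoxycarbonyl member.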